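The question is which bonds change in `O=[S@@:9](c1ccc(F)cc1)[O:1][CH2:7][CH:6]=[CH2:5]>>O=[S:9](c1ccc(F)cc1)([CH2:5][CH:6]=[CH2:7])=[O:1]`, and what barrier the step has. In the reactant `[CH2:5]=[CH:6][CH2:7][O:1][S@@:9](=O)c1ccc(F)cc1`, S9 carries a phenyl ring with fluorine para to the sulfur, a doubly bonded oxygen and O1, and S9 is drawn as a stereocentre. O1 links S9 to the methylene carbon C7, which is attached to an alkene: C6 is its inner carbon, with one hydrogen, and C5 is its terminal methylene. As drawn, from left to right, this step is a [2,3] rearrangement of an allyl sulfinate to an allyl sulfone. C7-O1 breaks, and C5-S9 forms as the new bond between the terminal alkene carbon and sulfur. C5-C6 drops to a single bond, C6-C7 rises to a double bond, and O1-S9 rises to a double bond. At the saddle point the reacting atoms S9, O1, C7, C6 and C5 form a ring of five atoms. In the product `[CH2:7]=[CH:6][CH2:5][S:9](=O)(=[O:1])c1ccc(F)cc1`, S9 bears two doubly bonded oxygens, the fluorophenyl ring and C5, and C7 is the new terminal methylene of the alkene. Gas phase, electronic energies, barriers from the reactant at its lowest located minimum; the geometries come from B3LYP-D3(BJ)/def2-SVP. From B3LYP/def2-SVP to B3LYP-D3(BJ)/def2-SVP this step's barrier goes from 35.0 kcal/mol to 36.3 kcal/mol: by +1.3 kcal/mol. In its class 98 steps are computed alike, median move -1.2 kcal/mol; between -2.2 kcal/mol and +0.3 kcal/mol fall eight of ten moves: this step lies over the upper end of that span. The allowance is larger than the size of the class's median move, -1.2 kcal/mol, and carries more weight; the B3LYP-D3(BJ)/def2-SVP barrier of a next step computed alike is estimated from its B3LYP/def2-SVP barrier by adding the class's median, and 1.5 kcal/mol is the allowance: eight of ten or more of the steps counted came within the allowance. If nothing is added, this step's barrier at B3LYP/def2-SVP is 1.3 kcal/mol off the one at B3LYP-D3(BJ)/def2-SVP; once the median is added the distance is 2.5 kcal/mol (the sum: 33.8 kcal/mol): outside the allowance; for this one step adding the median widens the miss. This step is one of the 98 steps counted.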